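Look at this step with me, because the drawing is all you get to begin with: `O=c1o[cH:1][cH:3][cH:6][cH:9]1.N#C/[CH:4]=[CH:8]/C(F)(F)F>>N#C[C@H:4]1[C@H:9]2C(=O)O[C@H:1]([CH:3]=[CH:6]2)[C@@H:8]1C(F)(F)F`. What comes to mind? The forecaster pictured one transition state for both new bonds, with the two bonds unequal in length.

As drawn, from left to right, this step is a Diels-Alder reaction of a 2-pyrone with an alkene. Partner A is `O=c1[cH:9][cH:6][cH:3][cH:1]o1`, which bears C1, C3, C6 and C9, and partner B is `N#C/[CH:4]=[CH:8]/C(F)(F)F`, which bears C4 and C8.

Now read the drawing. Partner A is a six-membered ring with the ring oxygen next to C1 and the carbonyl carbon next to C9. Partner B carries a cyano group on C4 and a trifluoromethyl group on C8. C9-C4 and C1-C8 form as new bonds. C9-C6, C3-C1 and C4-C8 each drop to a single bond, and C6-C3 rises to a double bond.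

Which end should close more tightly? The forecaster reasoned that the cyano group outdid the trifluoromethyl group as an acceptor and left C8 the more electron-poor carbon. It reasoned that the ring oxygen fed electron density toward C1, while it judged C9 to be depleted by the neighbouring carbonyl, but this was mistaken: those two groups make C9 the electron-rich end of the diene and C1 the electron-poor one. From that mistaken premise, the forecaster concluded that C1 with C8 should be the best orbital match and expected C9-C4 to stay the longer bond.

And the barrier? The forecaster argued that partner B should suit partner A well, while partner A would have to give up the delocalization of its planar lactone ring. Those two opposing facts were expected to fix the height of the barrier. The forecaster reasoned that an exothermic step in which the ring loses conjugation should reach a central transition state.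

Now to the calculation. The path has a single stage, and its transition state has a single imaginary frequency of 476i cm-1.

What do you see at the oxygen-bearing end of the ring? The optimised structure has C1-C8 at 2.09 Å at the transition state. The forecast of 2.15 Å for C1-C8 turned out 0.06 Å too long, which counts as a hit.

Move across to the carbonyl end of the ring, where the calculation has C9-C4 at 2.32 Å. The forecast of 2.45 Å for C9-C4 turned out 0.13 Å too long, which counts as a hit.

For scale, the path ends with C9-C4 at 1.58 Å at the product end of the path and C1-C8 at 1.55 Å.

Next, the frontier orbitals of the two molecules. Partner A has the HOMO of partner A at -6.7 eV at B3LYP-D3(BJ)/def2-SVP and the LUMO of partner A at -1.9 eV at B3LYP-D3(BJ)/def2-SVP. Partner B has the HOMO of partner B at -8.7 eV at B3LYP-D3(BJ)/def2-SVP and the LUMO of partner B at -2.6 eV at B3LYP-D3(BJ)/def2-SVP. Which pairing has the narrower gap? The gap from the HOMO of partner B to the LUMO of partner A at B3LYP-D3(BJ)/def2-SVP, 6.8 eV, is larger than the gap from the HOMO of partner A to the LUMO of partner B at B3LYP-D3(BJ)/def2-SVP, 4.2 eV.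

A word on terms before we go on: by bond order is meant the Wiberg bond order in the IAO basis, by charge the IAO charge, at B3LYP-D3(BJ)/def2-SVP. How much charge has crossed between the molecules? Partner A has given up 0.13 e of charge at the transition state, and partner B has taken up 0.13 e of charge at the transition state.

Let us turn to energies. From here on, unless the sentence names something else, read every energy as enthalpy at ωB97M-V/def2-TZVP on geometries from B3LYP-D3(BJ)/def2-SVP in the gas phase and every barrier as measured from the separated molecules. What does it cost to bend the two molecules into shape? The electronic distortion energy of partner B at B3LYP-D3(BJ)/def2-SVP in the gas phase, 14.9 kcal/mol, is smaller than that of partner A, 21.3 kcal/mol. Now bring in their interaction: the 21.3 kcal/mol of electronic energy to distort partner A, the 14.9 kcal/mol of electronic energy to distort partner B and the electronic interaction energy of -21.9 kcal/mol between them add up to the barrier of 14.3 kcal/mol in electronic energy above the separated molecules at B3LYP-D3(BJ)/def2-SVP in the gas phase.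

How high is the climb in enthalpy, level by level? On the geometries optimised at B3LYP-D3(BJ)/def2-SVP, the saddle point's and those of the minima on both sides, the barrier in enthalpy above the separated molecules in the gas phase comes to 14.8 kcal/mol at B3LYP-D3(BJ)/def2-SVP, 25.6 kcal/mol at B3LYP/6-31G(d), 20.3 kcal/mol at B3LYP-D3(BJ)/def2-TZVP, 15.1 kcal/mol at M06-2X/6-31G(d) and 20.0 kcal/mol at ωB97M-V/def2-TZVP. The blind forecast of 22.0 kcal/mol for the barrier in enthalpy above the separated molecules at ωB97M-V/def2-TZVP//B3LYP-D3(BJ)/def2-SVP in the gas phase turned out 2.0 kcal/mol too high, which counts as a hit.

And the step from one end to the other? The calculation arrives at a -26.5 kcal/mol reaction energy at ωB97M-V/def2-TZVP//B3LYP-D3(BJ)/def2-SVP in the gas phase, in enthalpy, between the separate, relaxed molecules of the two sides.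

That leaves one question: where on the path does the transition state stand? The two new bonds show a C9-C4 bond order of 0.33 at the transition state and a C1-C8 bond order of 0.43. Inside the ring you find a C6-C3 bond order of 1.49, a C9-C6 bond order of 1.38 and a C3-C1 bond order of 1.31. The alkene bond of partner B stands at a C4-C8 bond order of 1.37. C9-C4 has covered 35% of the way to its product bond order, and C1-C8 has covered 45% of the way to its product bond order. The two forming bonds have made 40% of their change in bond order on average, and the calculation assigns a synchronicity of 0.88 at the transition state. The blind forecast that the transition state would be central holds: the transition state is central.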